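`N#Cc1ccc([CH:9]2[CH2:1][C:8](=O)[CH2:5]2)cc1>>N#Cc1ccc([CH:9]=[CH2:5])cc1.O=[C:8]=[CH2:1]`

`O=[C:8]1[CH2:1][CH:9](Br)[CH2:5]1>>O=[C:8]=[CH2:1].Br[CH:9]=[CH2:5]`

The two reactions shown share their class: either one, taken from left to right as drawn, is a [2+2] cycloreversion of a cyclobutanone to a ketene and an alkene.

The 4-cyanophenyl member and the bromo member start from the same cyclobutanone ring: four ring carbons in the order C9, C1, C8, C5, with the ketone oxygen on C8, methylene carbons at C1 and C5, and one hydrogen on C9. The left-hand side of each reaction is that one ring compound. The right-hand side of each is two molecules: ketene, made up of C1, C8 and the oxygen, and an alkene, made up of C5 and C9. Two bonds are gone on the right-hand side, C1-C9 and C5-C8. C1-C8 rises to a double bond in the ketene, and C9-C5 rises to a double bond in the alkene. The one thing changed from member to member is the group on C9. In the bromo member, a bromine atom is bonded straight to C9, in the ring on the left and in the alkene on the right. In the 4-cyanophenyl member, a benzene ring is joined to C9 through one of its carbons, on both sides. Its cyano group stands further off, para to that link.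

Two reaction energies within 1.0 kcal/mol of each other are too close to call; otherwise the more negative one is named as the lower; a reaction energy is, for both members, the difference between the separate, relaxed molecules of the two sides, left-hand side subtracted from right-hand side; neither kind of energy has structures of its own: structures and harmonic frequencies are those of B3LYP-D3(BJ)/def2-SVP; the level B3LYP-D3(BJ)/def2-SVP and the gas phase are common to the four reaction energies; the conditions behind a free energy are an ideal gas at 1 atm for each molecule, and 298.15 K; one molecule ends as two in both reactions: translation and rotation are gained at the cost of vibration, a gain of entropy that the free energy counts and the electronic energy does not.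

Taken in electronic energy, the reaction energy is 23.4 kcal/mol in the 4-cyanophenyl member's case and 27.7 kcal/mol in the bromo member's: the 4-cyanophenyl member is lower in reaction energy by 4.3 kcal/mol.

In free energy the reaction energy of the 4-cyanophenyl member is 7.4 kcal/mol and that of the bromo member 11.5 kcal/mol; the two differ by 4.1 kcal/mol, with the 4-cyanophenyl member the lower.

Subtracting the 4-cyanophenyl member's reaction energy from the bromo member's gives the energy of a formal exchange: the bromo member's reaction forwards, the 4-cyanophenyl member's backwards.

The step from electronic energy to free energy changes the reaction energy of the 4-cyanophenyl member by -16.0 kcal/mol and that of the bromo member by -16.2 kcal/mol; with its sign, the difference is +4.3 kcal/mol before and +4.1 kcal/mol after the change, 0.2 kcal/mol apart.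

The count for this class covers 49 pairs built from 48 reactions: the median shift of a reaction energy is 16.2 kcal/mol in size, the median change of a difference 0.4 kcal/mol; eight in ten differences change by 0.7 kcal/mol or less; a lower member can be named in electronic energy in 38 pairs: in free energy the same member is lower in 38, the other in none, and the call is too close in none; this pair is one of the pairs counted for the class.

Given a further pair from this class, carry the difference in electronic energy over unchanged; eight times out of ten the difference in free energy lies within 0.7 kcal/mol of that; the ranking is kept in 38 of 38 ranked pairs; single reaction energies are shifted at least twice as much, 16.2 kcal/mol against 0.4 kcal/mol in the median; the 0.7 kcal/mol reflects how the differences scatter, not how accurate the harmonic treatment is.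

Held against that rule, this pair's difference changes by 0.2 kcal/mol, within the rule's 0.7 kcal/mol; the ranking is the same both times: the 4-cyanophenyl member lies lower in electronic energy and in free energy.

How often such an estimate holds was counted on some computed cases of the class; for further cases it may hold less often.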